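`CC(C)C[C-:3]([CH:4]=[CH2:6])[N+:8]#[C:1]C>>CC(C)C[C:3]1=[CH:4][CH2:6][C:1](C)=[N:8]1`

`CO[C-:3]([CH:4]=[CH2:6])[N+:8]#[C:1]C>>CO[C:3]1=[CH:4][CH2:6][C:1](C)=[N:8]1`

Taken from left to right as drawn, the one reaction is a 1,5-electrocyclisation of a C-vinyl nitrile ylide and so is the other.

The single change between the two structures is the group on C3: an isobutyl group in the isobutyl member, a methoxy group in the methoxy member. On the left-hand side of each reaction stands one open-chain molecule with two formal charges, negative on C3 and positive on N8; N8 is joined to C3 and, by a triple bond, to C1, and C3 bears the vinyl unit of C4 and C6. On the right-hand side stands one neutral molecule with a five-membered ring of C1, N8, C3, C4 and C6. The same bonds change in both reactions. C1-C6 forms and closes the ring. C3-C4 rises to a double bond. C4-C6 drops to a single bond. The carbon-nitrogen triple bond becomes a double bond. No bond breaks outright, and both formal charges are gone. On both sides the changed group is bonded to C3, an atom whose bond to C4 changes. The new bond lies one atom away from C3 at each end, with C4 between C3 and C6 and N8 between C3 and C1.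

Lower means more negative or less positive, and a lower member is named only where the two differ by more than 1.0 kcal/mol; both reaction energies are defined alike: the difference between the reactant and the product, each at its lowest located minimum, with the left-hand side subtracted; neither the kind of energy nor the medium changes: each number is an electronic reaction energy in the gas phase; reactants and products keep the structures optimised at B3LYP-D3(BJ)/def2-SVP, at whichever level their energy is computed.

At B3LYP/def2-SVP the reaction energy of the isobutyl member is -42.4 kcal/mol and that of the methoxy member -44.9 kcal/mol: the methoxy member is lower in reaction energy by 2.5 kcal/mol.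

At B3LYP-D3(BJ)/def2-SVP the isobutyl member shows a reaction energy of -42.7 kcal/mol, the methoxy member one of -45.8 kcal/mol; the two differ by 3.1 kcal/mol, with the methoxy member the lower.

The difference, the methoxy member's reaction energy less the isobutyl member's, is what a formal exchange would cost or give: the methoxy member's reaction forwards together with the isobutyl member's backwards.

As the level changes, the isobutyl member's reaction energy shifts by -0.3 kcal/mol, the methoxy member's by -0.9 kcal/mol; the difference reads -2.5 kcal/mol at B3LYP/def2-SVP and -3.1 kcal/mol at B3LYP-D3(BJ)/def2-SVP and so changes by 0.6 kcal/mol.

In this class, where 112 pairs of 98 reactions are counted, the median shift of a reaction energy is 0.9 kcal/mol in size, the median change of a difference 0.5 kcal/mol; eight in ten differences change by 1.0 kcal/mol or less; ranking is possible at B3LYP/def2-SVP for 85 pairs: at B3LYP-D3(BJ)/def2-SVP the ranking comes out the same in 77, opposite in none, too close to call in 8; this pair is part of that count.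

Looking ahead to the next pair of this class, take the difference at B3LYP-D3(BJ)/def2-SVP to be its value at B3LYP/def2-SVP: within 1.0 kcal/mol of that value eight times out of ten; the ranking is kept in 77 of 85 ranked pairs; single reaction energies are shifted more, but less than twice as much: 0.9 kcal/mol against 0.5 kcal/mol in the median; what is measured is the change of level, not the error of either level.

In this pair the difference changes by 0.6 kcal/mol, within the rule's 1.0 kcal/mol; and the methoxy member keeps the lower reaction energy from B3LYP/def2-SVP to B3LYP-D3(BJ)/def2-SVP.

How often such an estimate holds was counted on some computed cases of the class; for further cases it may hold less often.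

B3LYP-D3(BJ)/def2-SVP puts the reaction energies too high: on the same geometries ωB97M-V/def2-TZVP gives -52.3 kcal/mol for the isobutyl member and -54.4 kcal/mol for the methoxy member.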